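Which groups sit on the reacting atoms? The step is drawn as `COC(=O)[C@@:8]12C[C@@H](c3ccsc3)[C@@H:2]([CH:6]=[CH:4]1)[O:7][C:5]2=O>>COC(=O)[C:8]1=[CH:4][CH:6]=[CH:2][C@H](c2ccsc2)C1.O=[C:5]=[O:7]`. C8 is a quaternary carbon that carries the methyl ester and is bonded to the lactone carbonyl carbon C5 and to the alkene carbon C4. C2 carries the lactone oxygen O7 and is bonded to the other alkene carbon, C6. The thiophene ring stands on the saturated carbon next to C2.

Which bonds have to change? C8-C5 breaks and C2-O7 breaks, and the bridge leaves as carbon dioxide. C8-C4 and C6-C2 rise to double bonds, C4-C6 drops to a single bond, and O7-C5 gains double-bond character. As drawn, from left to right, this step is a retro-Diels-Alder loss of carbon dioxide from the bicyclic adduct of a 2-pyrone and an alkene.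

What would one expect from these structures? The forecaster expected the methyl ester on C8 to conjugate with the new diene along the path, and it reasoned that this should pull the barrier down a little. For the reaction energy, the forecaster thought that relief of the bicyclic framework and the conjugation should outweigh the trade of sigma bonds for pi bonds. It expected the step to release energy.

How high is the barrier? Barriers are counted from the reactant at its lowest located minimum; unless something else is named they are given in electronic energy, in the gas phase, at ωB97M-V/def2-TZVP//B3LYP-D3(BJ)/def2-SVP. The calculation arrives at a barrier in electronic energy above the reactant at its lowest located minimum at ωB97M-V/def2-TZVP//B3LYP-D3(BJ)/def2-SVP in the gas phase that comes to 35.9 kcal/mol. The blind forecast of 29.0 kcal/mol for the barrier in electronic energy above the reactant at its lowest located minimum at ωB97M-V/def2-TZVP//B3LYP-D3(BJ)/def2-SVP in the gas phase lies 6.9 kcal/mol under the calculated value.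

What does the kind of energy do to that number? Zero-point energy comes in with a barrier in electronic energy with zero-point energy above the reactant at its lowest located minimum at ωB97M-V/def2-TZVP//B3LYP-D3(BJ)/def2-SVP in the gas phase that comes to 33.4 kcal/mol. Enthalpy stands at a barrier in enthalpy above the reactant at its lowest located minimum at ωB97M-V/def2-TZVP//B3LYP-D3(BJ)/def2-SVP in the gas phase that comes to 33.8 kcal/mol. The harmonic treatment of free energy brings a barrier in free energy (harmonic, 1 atm) above the reactant at its lowest located minimum at ωB97M-V/def2-TZVP//B3LYP-D3(BJ)/def2-SVP in the gas phase that comes to 32.8 kcal/mol.

The treatment of low modes after Grimme gives each vibration an entropy between that of a harmonic oscillator and that of a free rotor, closer to the rotor the softer the vibration, and it leaves zero-point energy and enthalpy harmonic. With that treatment the calculation has a barrier in free energy (low modes after Grimme, 1 atm) above the reactant at its lowest located minimum at ωB97M-V/def2-TZVP//B3LYP-D3(BJ)/def2-SVP in the gas phase that comes to 32.9 kcal/mol. The other standard state brings a barrier in free energy (harmonic, 1 M) above the reactant at its lowest located minimum at ωB97M-V/def2-TZVP//B3LYP-D3(BJ)/def2-SVP in the gas phase that comes to 32.8 kcal/mol and a barrier in free energy (low modes after Grimme, 1 M) above the reactant at its lowest located minimum at ωB97M-V/def2-TZVP//B3LYP-D3(BJ)/def2-SVP in the gas phase that comes to 32.9 kcal/mol.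

Where does the count begin? The calculation also counts from a second starting point, with a barrier in electronic energy above the minimum at the reactant end of the path at ωB97M-V/def2-TZVP//B3LYP-D3(BJ)/def2-SVP in the gas phase that comes to 35.7 kcal/mol.

Where does the step lead? The path ends with a reaction energy in electronic energy between the minima at the two ends of the path at ωB97M-V/def2-TZVP//B3LYP-D3(BJ)/def2-SVP in the gas phase that comes to -10.1 kcal/mol. The geometry method gives a reaction energy in electronic energy between the minima at the two ends of the path at B3LYP-D3(BJ)/def2-SVP in the gas phase that comes to -14.4 kcal/mol. The separated products show a reaction energy in electronic energy between the separate, relaxed molecules of the two sides at ωB97M-V/def2-TZVP//B3LYP-D3(BJ)/def2-SVP in the gas phase that comes to -5.6 kcal/mol. The blind forecast of -12.0 kcal/mol for the reaction energy in electronic energy between the separate, relaxed molecules of the two sides at ωB97M-V/def2-TZVP//B3LYP-D3(BJ)/def2-SVP in the gas phase lies 6.4 kcal/mol under the calculated value.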